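`COC[C@@H:5](C(C)C)[C:4](=O)[N:3]=[N+:2]=[N-:8]`

Look for the bonds C5-N3, C5-C4 and N3-N2 in `COC[C@@H:5](C(C)C)[C:4](=O)[N:3]=[N+:2]=[N-:8]>>COC[C@@H:5](C(C)C)[N:3]=[C:4]=O.[N:2]#[N:8]`: one has to be made, two have to be broken. The step drawn here, read from left to right, is a Curtius rearrangement.

What is the reactant? It is a single molecule, the acyl azide `COC[C@H:5]([C:4](=O)[N:3]=[N+:2]=[N-:8])C(C)C`. Start at C5, a stereocentre as drawn: it carries a hydrogen, a methoxymethyl group, an isopropyl group and C4. C4 is the carbonyl carbon, doubly bonded to its oxygen and singly bonded to N3. N3 opens the azide chain. It is doubly bonded to N2, which bears a formal positive charge, and N2 is doubly bonded to N8, which bears a formal negative charge.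

Which atoms stay out of the bond changes? The hydrogen on C5, the methoxymethyl group, the isopropyl group and the carbonyl oxygen all keep their bonds. Where does C5 end up? On nitrogen: C5-C4 breaks and C5-N3 forms, so N3 takes the place of C4 on that carbon. And the azide chain? N3-N2 breaks, and N2 and N8 leave as dinitrogen, `[N:2]#[N:8]`, with N2-N8 now a triple bond and neither atom charged. What remains is the isocyanate `COC[C@H:5]([N:3]=[C:4]=O)C(C)C`. C4-N3 rises to a double bond, so C4 now bears two double bonds, one to N3 and one to its oxygen, while N3 bears C4 and C5.

Geometries from B3LYP-D3(BJ)/def2-SVP; on them electronic energies in the gas phase, barriers from the reactant at its lowest located minimum. This step's barrier reads 35.1 kcal/mol at B3LYP-D3(BJ)/def2-SVP and 29.9 kcal/mol at B3LYP-D3(BJ)/def2-TZVP, a move by -5.2 kcal/mol. Eight of ten of the 203 steps of its class computed alike show a move between -6.8 kcal/mol and -5.2 kcal/mol, with a median of -5.7 kcal/mol: this step lies at the upper edge of that span. The barrier at B3LYP-D3(BJ)/def2-SVP with the class's median added came within 1.1 kcal/mol of the barrier at B3LYP-D3(BJ)/def2-TZVP in eight of ten or more of these steps: allow for as much on a next step of the class. On this step itself 35.1 kcal/mol with the median added gives 29.4 kcal/mol, 0.5 kcal/mol from the 29.9 kcal/mol at B3LYP-D3(BJ)/def2-TZVP: within that allowance.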